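`C([CH:2]=[CH2:1])N(c1[c:3]c(C(C)C)ccc1C)C(COC(c1ccc(O)cc1O)=O)=O`

A: C3 is the radical carbon of the aryl ring, flanked by the carbon with the isopropyl group and the carbon with the nitrogen: `C([CH:2]=[CH2:1])N(c1[c:3]c(C(C)C)ccc1C)C(COC(c1ccc(O)cc1O)=O)=O>>Cc1c2N(C(=O)COC(c3c(cc(O)cc3)O)=O)C[CH:2][CH2:1][c:3]2c(cc1)C(C)C`.

B: What else does the nitrogen carry?

A: The allyl group, with C2 bonded to the methylene and C1 as the terminal carbon, and an acyl group that runs to the dihydroxybenzoate ester.

B: Which bonds change?

A: C1-C3 forms and C1-C2 falls to a single bond. As drawn, the step is a closure of a six-membered ring by an aryl radical at an allyl group.

B: What should the structures alone suggest?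

A: The forecaster reasoned that an aryl radical would be very reactive. It expected a strongly exothermic step and an early transition state, so the forming bond should be long. Addition of such a radical to an alkene in a separate molecule should need only a low electronic barrier. The forecaster argued that the tether must bend for the radical orbital to reach C1, and it expected a cost from that. The isopropyl group should add a small penalty. The forecaster concluded that the barrier should lie somewhat above the intermolecular case.

B: How long is the forming bond in the saddle-point structure?

A: The computation finds C1-C3 measuring 2.33 Å at the saddle, with C1-C2 of length 1.35 Å at the saddle point. The forecast of 2.32 Å for C1-C3 is 0.01 Å shorter than the calculated value.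

B: And the alkene bond in the two minima?

A: The optimised structures have C1-C2 of length 1.32 Å at the path's reactant end and C1-C2 at 1.49 Å at the path's end.

B: How large is the barrier?

A: Both geometries and energies stem from OrbMol v2, which is a neural network potential. The zero is the minimum on the reactant side, with gas-phase electronic energy. The step has a 4.6 kcal/mol barrier. The blind forecast of 8.0 kcal/mol for the barrier lies 3.4 kcal/mol over the calculated value. The path was followed from one initial conformer.

B: Where does the step finish?

A: It comes with a -38.2 kcal/mol reaction energy from the first minimum to the last. The potential was trained to match ωB97M-V in def2-TZVPD.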